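Student: What happens when the vinyl group of the substrate meets the cyclohexyl nitrile oxide, and what is the barrier?

Tutor: Let us begin with the drawn structures: `C1CCCCC1NC(=O)C1[C@H](OCC=1[CH:7]=[CH2:5])c1ccc(F)cc1.C1CCCC([C:1]#[N+:9][O-:2])C1>>C1CCCC(C1)NC(C1=C(CO[C@@H]1c1ccc(F)cc1)[C@H:7]1[CH2:5][C:1](C2CCCCC2)=[N:9][O:2]1)=O`.

Read left to right, the step is a cycloaddition of a nitrile oxide to a terminal alkene.

Read the left side slowly. The substrate has a five-membered ring holding one oxygen. That ring bears a double bond, an amide with a cyclohexyl group on nitrogen, a fluorophenyl group and the vinyl group. The vinyl group has C7 on the ring and C5 as its terminal methylene. The other partner carries C1, N9 and O2 in a row, with its cyclohexyl group on C1, a formal positive charge on N9 and a formal negative charge on O2. On the right, C5 is bonded to C1 and C7 is bonded to O2, so a new ring closes. C5-C7 falls to a single bond. C1-N9 is drawn as a triple bond on the left and as a double bond on the right.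

What can one say before any number? The forecaster was shown the drawings, the changing bonds, the method and the questions, and no number. The forecaster reasoned that conjugation of the vinyl group with the ring alkene and the amide carbonyl would stabilise the developing partial character at C7. It expected narrower orbital gaps and a barrier a little below that of a simple terminal alkene. The forecaster thought that loss of conjugation would partly offset this. The forecaster expected the two partners to be fairly well bound to each other, because the amide hydrogen would interact with the negatively charged dipole oxygen and the large cyclohexyl and aryl groups would add contact. It reasoned that much of this binding would be lost at the transition state, and it expected a barrier raised by that loss. The forecaster judged the barrier from the balance of these effects. The forecaster expected an early, moderately asynchronous transition state. It reasoned that C5-C1 would be the shorter distance, because C5 would be accessible and C1 would have the larger orbital coefficient. It expected C7-O2 to be the longer distance at the substituted carbon C7.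

Now to the calculation. A neural network potential named OrbMol v2 supplied both energies and geometries. The potential imitates ωB97M-V/def2-TZVPD. Geometries and energies both include a correction from a small network taught on similar steps at the potential's target DFT level. Here gas-phase electronic energy is meant, counted from the two partners' complex.

The computation yields a 16.3 kcal/mol barrier. The blind forecast of 15.0 kcal/mol for the barrier came out 1.3 kcal/mol too low. Next comes a reaction energy of -41.8 kcal/mol, from one end of the path to the other. The start is one located arrangement of the partners, in one conformer, which need not be the lowest.

To describe the transition state itself, note that GFN2-xTB provided charges and Wiberg bond orders. The two forming bonds come with a bond order of 0.30 for C5-C1 at the saddle and a bond order of 0.17 for C7-O2. Of the partners' own bonds, the optimised structure shows a bond order of 1.60 for C5-C7, a bond order of 2.09 for C1-N9 and a bond order of 1.36 for N9-O2.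

Now the distances, one bond at a time. The computed geometry has C5-C1 of length 2.13 Å at the saddle. The guess of 2.23 Å for C5-C1 turned out 0.10 Å too long. For reference, the calculation gives C5-C1 measuring 1.51 Å at the path's product end and C7-O2 measuring 1.44 Å at the end of the path. Then comes C7-O2 measuring 2.32 Å in the transition state. The forecast of 2.42 Å for C7-O2 came out 0.10 Å too long.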